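The starting material, `CO[C@@H:3]1[CH:4]=[C:1](c2ccncc2)[C:8]1=O`, is built on a ring of four carbon atoms. C8 is the ring carbonyl carbon. Its neighbour C1 carries a pyridine ring, joined through the carbon opposite the pyridine nitrogen, and C1 is double-bonded to C4, which carries a single hydrogen. C3 closes the ring between C4 and C8 and is the one saturated ring carbon; it bears a methoxy group and a hydrogen. The oxygen substituent therefore stands directly on one end of the ring bond C8-C3, while the pyridine ring stands on the carbon next to the other end.

The bond changes can be read from the drawn reaction, `CO[C@@H:3]1[CH:4]=[C:1](c2ccncc2)[C:8]1=O>>CO/[CH:3]=[CH:4]/[C:1](c1ccncc1)=[C:8]=O`. C8-C3 breaks and the ring opens. In the same step, C1-C4 drops to a single bond, C4-C3 rises to a double bond and C8-C1 rises to a double bond. The product is a ketene with an alkene chain on C1, and the methoxy group remains on C3.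

The fork does not lie in the bonds, as both paths break and remake the same ones. It lies in the name of the alkene. The E-alkene path leads to `CO/C=C/C(=C=O)c1ccncc1`, and the Z-alkene path, drawn as `CO[C@H:3]1[CH:4]=[C:1](c2ccncc2)[C:8]1=O>>CO/[CH:3]=[CH:4]\[C:1](c1ccncc1)=[C:8]=O`, leads to `CO/[CH:3]=[CH:4]\[C:1](=[C:8]=O)c1ccncc1`. The two products differ only at the C4-C3 double bond, where the methoxy group and C1 take the E arrangement in one and the Z arrangement in the other. The two reactants as drawn differ only in their configuration at C3: they are mirror images, and either enantiomer can take either path.

Three questions are open. Where on each path does the transition state stand? How do the two products compare in energy? How high is each barrier?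

The position of the saddle points comes first, and for the measures of bonding and charge used in this discussion, the bond orders are of Wiberg's kind, in the IAO basis and the charges are IAO charges, at B3LYP-D3(BJ)/def2-SVP. On the question of position, the transition state is central in both paths.

For everything energetic, energies are given in electronic energy at ωB97M-V/def2-TZVP//B3LYP-D3(BJ)/def2-SVP in the gas phase and a barrier is counted from the reactant at its lowest located minimum, unless something else is named. The end points of the two ring openings can be placed next. In the calculation, the reaction energy in electronic energy between the reactant and the product, each at its lowest located minimum at ωB97M-V/def2-TZVP//B3LYP-D3(BJ)/def2-SVP in the gas phase on the E-alkene path, -3.3 kcal/mol, and that on the Z-alkene path, -3.1 kcal/mol, are about the same.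

The barriers are the remaining question, and they belong to the two saddle points reached from the ring. Going from the E-alkene path to the Z-alkene path raises the barrier in electronic energy above the reactant at its lowest located minimum at ωB97M-V/def2-TZVP//B3LYP-D3(BJ)/def2-SVP in the gas phase by 11.5 kcal/mol, from 25.0 kcal/mol to 36.5 kcal/mol. With both heights in view, the verdict of the computed energies can be stated: the E-alkene path is favoured over the Z-alkene path, of the paths computed.

How do the two transition states compare at the atoms of the breaking ring bond? The two paths are about the same in the charge on C8 and the charge on C3, all at the transition state.

The energies from the geometry optimisation offer one further view of the same two saddle points, and there the barrier in electronic energy above the reactant at its lowest located minimum at B3LYP-D3(BJ)/def2-SVP in the gas phase on the E-alkene path, 20.9 kcal/mol, is lower than that on the Z-alkene path, 31.6 kcal/mol.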